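I begin with the groups beside each axis. Here is `CO[C@](c1ccc(Cl)cc1)(c1ccc2n(C)c(=O)[cH:8][c:3](-[c:5]3[c:2]([F:7])ccc[c:4]3F)[c:6]2[cH:1]1)c1cncn1C`, compound P. Its axis C3-C5 joins a fused quinolinone, methylated on nitrogen, to a phenyl ring carrying fluorine. Then comes `COc1c[cH:15][n:10]2c(c1)n[cH:14][c:16]2-[c:11]1[cH:9]cc(NC(=O)c2ccc([N+](=O)[O-])o2)c[c:12]1F`, compound Q. Its axis C16-C11 joins the imidazole ring of a fused imidazopyridine to a fluorinated phenyl ring, and that phenyl ring holds an amide leading to a nitrofuran. Last is `COc1c[c:18](F)[c:17](-[c:21]2[c:19]3c(nc(C(N)=O)[cH:22]2)OC(C)(C)C[CH2:23]3)[cH:24]c1`, compound R. Its axis C21-C17 joins a pyridine to a phenyl ring with fluorine and methoxy, and the pyridine is fused to an oxygen ring with a carbon holding a pair of methyl groups.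

Each shows the passage of two joined aromatic rings through one plane. How do the barriers rank? The neural network potential OrbMol v2 produced the geometries and energies.

I walk compound P through the turn. Of the four atoms beside the axis of compound P, C8 bears a hydrogen, C6 belongs to a fused ring, C2 bears a fluorine and C4 bears a fluorine. At the transition state C6 of compound P faces C2 and C8 faces C4. The twist about C3-C5 of compound P is about 65° before the turn, 15° in the transition state and about 70° after the turn. I look for the atoms that meet on the edge, and H1 hangs on the ring carbon next to C6. At the saddle point, where C6 of compound P meets C2, H1···F7 is down to 1.94 Å.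

Compound Q is my next drawing to trace. Around C16-C11 of compound Q, N10 belongs to a fused ring, C14 bears a hydrogen, C12 bears a fluorine and C9 bears a hydrogen. In the flat form of compound Q N10 lines up with C9, and C14 with C12. The twist about C16-C11 of compound Q is about 45° before the turn, 0° at the saddle and about 45° after the turn. H15 sits on the ring carbon beside N10. Where N10 of compound Q passes C9, H15···H9 closes to 1.70 Å at the saddle point.

I repeat the exercise on compound R. Of the four atoms beside the axis of compound R, C22 bears a hydrogen, C19 belongs to a fused ring, C24 bears a hydrogen and C18 bears a fluorine. Going through the plane brings C19 of compound R past C24 and C22 past C18. The twist about C21-C17 of compound R goes from about 60° before the turn to 4° at the saddle point and to about 65° after the turn. H23 belongs to the ring methylene attached to C19. On the edge where C19 of compound R faces C24, the closest contact at the transition state is H23···H24 at 1.85 Å.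

The potential imitates ωB97M-V in def2-TZVPD. I turn to the energies now. Barriers start from the starting minimum, as gas-phase electronic energy. I write down a climb of 4.9 kcal/mol to the saddle point for compound Q. Beneath it I put a climb of 13.0 kcal/mol to the saddle point for compound R. The last entry is a climb of 24.7 kcal/mol to the saddle point for compound P. Each barrier comes from one starting conformer only. I check both ends of each turn. The end minus the start of compound P comes to 0.6 kcal/mol, and the two count as level. End minus start of compound Q comes to 0.1 kcal/mol, and the two count as level. The second minimum of compound R sits 1.3 kcal/mol above the first. Each molecule has a single computed saddle point here, and more may exist. I set the barriers in a row. From the lowest barrier to the highest the order is compound Q, compound R, compound P. I keep the far ends in view too: the carbon with chlorophenyl and imidazole groups on compound P, the nitrofuran amide on compound Q, the carboxamide on compound R. These molecules differ in more than the groups beside the axis.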